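`F[C:5]([CH:8]=[CH2:9])=[CH2:7].O=C1C=C(Cl)C(=O)[CH:1]=[CH:3]1`

Both reactions start from the same ring, `O=C1[CH:3]=[CH:1]C(=O)C(Cl)=C1`, and what reacts on that ring is the same double bond, the one between C1 and C3, whose carbons carry hydrogen and no chlorine. The other partner is in both cases a diene, a four-carbon chain running C7, C5, C8, C9. Two bonds have to form, C9-C3 and C7-C1, and a new six-membered ring closes. C8-C5 rises to a double bond, while C9-C8, C5-C7 and C3-C1 each drop to a single bond. Both transition states are endo, and the reacting atoms form a ring of six atoms.

The one thing exchanged is the group on C5. The fluoro member has the diene `[CH2:9]=[CH:8][C:5](=[CH2:7])F`, the methyl member the diene `[CH2:9]=[CH:8][C:5](=[CH2:7])C`. C5 takes on no new neighbour in the reaction: it sits next to C7, an atom that gains a bond, and two bonds away from C9.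

What has to be known? How high is the barrier in each member? Does the exchange reach the bond at C7 differently from the bond further off at C9? Do the two new bonds keep pace? Where does the step end?

Any barrier needs its terms fixed: the level is ωB97M-V/def2-TZVP//B3LYP-D3(BJ)/def2-SVP in the gas phase and the energies are given in electronic energy, unless something else is named; a barrier is counted from the separated molecules. Now the exchange itself. From the fluoro member to the methyl member the barrier in electronic energy above the separated molecules at ωB97M-V/def2-TZVP//B3LYP-D3(BJ)/def2-SVP in the gas phase goes down by 2.8 kcal/mol, from 14.6 kcal/mol to 11.8 kcal/mol.

A barrier alone leaves the structures open, and each transition state has to be examined in its turn. The group stands on C5, and C7 is its neighbour. The next bond to ask about is C7-C1, and then C9-C3. How do the two lengths stand in the fluoro member? C9-C3 at the transition state of the fluoro member, 2.22 Å, and C7-C1, 2.25 Å, are about the same. Turning to the methyl member, C9-C3 at the transition state of the methyl member, 2.25 Å, and C7-C1, 2.25 Å, are about the same.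

Lengths are one measure and bond orders another; the bond orders are of Wiberg's kind, in the IAO basis, at B3LYP-D3(BJ)/def2-SVP. Has one new bond got ahead of the other in either member? C7-C1 and C9-C3 are about equally far along at the transition state of the fluoro member, and at the transition state of the methyl member, C9-C3 and C7-C1 are about equally far along. Across the pair, the two members are about the same in the C7-C1 distance, the share of its change in bond order that C9-C3 has made and the share of its change in bond order that C7-C1 has made, all at the transition state.

Where on the path do these saddle points lie, between the separated molecules and the ring product? The transition state is early in both members.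

And where does the step end? The fluoro product `O=C1C(Cl)=CC(=O)[C@@H:3]2[CH2:9][CH:8]=[C:5](F)[CH2:7][C@H:1]12` and the methyl product `C[C:5]1=[CH:8][CH2:9][C@@H:3]2C(=O)C=C(Cl)C(=O)[C@@H:1]2[CH2:7]1` each keep the group on C5, at one end of the new double bond C8-C5. Over the whole step, the reaction energy in electronic energy between the separate, relaxed molecules of the two sides at ωB97M-V/def2-TZVP//B3LYP-D3(BJ)/def2-SVP in the gas phase for the fluoro member, -44.9 kcal/mol, and that for the methyl member, -45.8 kcal/mol, are about the same.

One question remains for a careful reader: how do the two barriers look at the level of the geometries? The barrier in electronic energy above the separated molecules at B3LYP-D3(BJ)/def2-SVP in the gas phase for the fluoro member, 7.9 kcal/mol, is higher than that for the methyl member, 4.3 kcal/mol.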